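In `CCC[C:7](=[O:3])[CH2:4][SiH:1](C)C>>CCC[C:7]([O:3][SiH:1](C)C)=[CH2:4]`, which bonds have to be made and broken, and how high is the barrier for that change?

Si1-O3 has to be made and Si1-C4 has to be broken: those are the two bonds that appear and vanish outright. The step drawn here, read from left to right, is a 1,3-shift of a silyl group from carbon to oxygen.

Take the left side of the arrow atom by atom. The reactant is an open-chain ketone with no ring anywhere in it, and no atom in it carries a formal charge. C7 is the carbonyl carbon: it holds O3 by a double bond, a straight propyl chain on one side and C4 on the other. O3 is bonded to C7 alone. C4 is a methylene carbon with two hydrogens, and it links C7 to Si1. Si1 is the silicon of a dimethylsilyl group: besides C4 it bears two methyl groups and one hydrogen. Reading along the chain from silicon to oxygen, you pass Si1, C4, C7 and O3 in that order, and the silyl group starts at one end of this chain and ends up at the other.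

The right side of the arrow is a silyl enol ether, again open-chain and again without formal charges. Its new single bond is Si1-O3, which places O3 between C7 and Si1, as C7-O3 drops to a single bond. C4-C7 rises to a double bond, and C4 is now a terminal methylene that bears no silicon. The propyl chain on C7 and the two methyl groups and the hydrogen on Si1 stay as drawn.

Both barriers are electronic energies in the gas phase, counted from the reactant at its lowest located minimum, on geometries from B3LYP-D3(BJ)/def2-SVP. +0.1 kcal/mol: by so much this step's barrier moves from B3LYP/def2-SVP, 34.4 kcal/mol, to B3LYP-D3(BJ)/def2-SVP, 34.5 kcal/mol. Over 118 steps of the class, computed alike, that change has a median of +1.0 kcal/mol; its middle eight tenths run from -0.1 kcal/mol to +1.7 kcal/mol: this step lies inside that span. Add the class's median to a barrier at B3LYP/def2-SVP: in eight of ten or more of these steps the sum lay within 1.1 kcal/mol of the barrier at B3LYP-D3(BJ)/def2-SVP; on a next step of the class allow for as much. For this step too the sum came within the allowance: 35.4 kcal/mol, 0.9 kcal/mol from its barrier at B3LYP-D3(BJ)/def2-SVP; with nothing added the two barriers lie 0.1 kcal/mol apart; this step is itself among the 118 steps counted.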